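How high is the barrier of this step, and how far does that number differ from one level of theory to another?

Let us go slowly, and look at what sits on the reacting atoms in the drawing: `Cl[C:1]#[N+:6][N-:7]c1ccccc1.CO[C:8](C)=[CH2:5]>>CO[C@:8]1(C)[C:1](Cl)=[N:6][N:7](c2ccccc2)[CH2:5]1`. In `Cl[C:1]#[N+:6][N-:7]c1ccccc1`, C1 carries the chlorine and is joined to N6, while N7 carries the phenyl ring. In `CO[C:8](C)=[CH2:5]`, C8 carries the methoxy group and a methyl group, and C5 is a methylene end. The step drawn here, read from left to right, is a 1,3-dipolar cycloaddition of a nitrile imine to an alkene. Two bonds form, C1-C8 and N7-C5. C8-C5 drops to a single bond, and C1-N6, drawn triple on the left, is drawn double on the right. At the saddle point, the reacting atoms form a ring of five atoms.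

That saddle point and the minima on both sides were optimised at B3LYP-D3(BJ)/def2-SVP, and every other level is a single point on those geometries. This leaves two open questions for you. How high is the barrier at each level? And how far does each level stand from the geometry's own?

Let us fix the convention: here the level is B3LYP-D3(BJ)/def2-SVP in the gas phase, energies are told in electronic energy and a barrier is measured from the separated molecules, save where something else is named. The step's saddle point carries a 2.7 kcal/mol barrier at B3LYP-D3(BJ)/def2-SVP in the gas phase, in electronic energy, above the separated molecules. Next in the series comes a 2.7 kcal/mol barrier at PBE0-D3(BJ)/def2-SVP//B3LYP-D3(BJ)/def2-SVP in the gas phase, in electronic energy, above the separated molecules. Then the calculation gives a 5.0 kcal/mol barrier at PBE0-D3(BJ)/def2-TZVP//B3LYP-D3(BJ)/def2-SVP in the gas phase, in electronic energy, above the separated molecules. The series goes on with a 5.9 kcal/mol barrier at M06-2X/6-311+G(d,p)//B3LYP-D3(BJ)/def2-SVP in the gas phase, in electronic energy, above the separated molecules. After that stands a 9.1 kcal/mol barrier at ωB97X-D/def2-TZVP//B3LYP-D3(BJ)/def2-SVP in the gas phase, in electronic energy, above the separated molecules. The series closes with a 7.6 kcal/mol barrier at ωB97M-V/def2-TZVP//B3LYP-D3(BJ)/def2-SVP in the gas phase, in electronic energy, above the separated molecules.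

Now the reaction energies, in the same order. For the step from the two molecules to `CO[C@@]1(C)CN(c2ccccc2)N=C1Cl`, we begin with a -65.3 kcal/mol reaction energy at B3LYP-D3(BJ)/def2-SVP in the gas phase, in electronic energy, between the separate, relaxed molecules of the two sides. Next comes a -74.8 kcal/mol reaction energy at PBE0-D3(BJ)/def2-SVP//B3LYP-D3(BJ)/def2-SVP in the gas phase, in electronic energy, between the separate, relaxed molecules of the two sides. Then we have a -68.3 kcal/mol reaction energy at PBE0-D3(BJ)/def2-TZVP//B3LYP-D3(BJ)/def2-SVP in the gas phase, in electronic energy, between the separate, relaxed molecules of the two sides. The series continues with a -71.3 kcal/mol reaction energy at M06-2X/6-311+G(d,p)//B3LYP-D3(BJ)/def2-SVP in the gas phase, in electronic energy, between the separate, relaxed molecules of the two sides. After that you will find a -67.3 kcal/mol reaction energy at ωB97X-D/def2-TZVP//B3LYP-D3(BJ)/def2-SVP in the gas phase, in electronic energy, between the separate, relaxed molecules of the two sides. It ends with a -71.1 kcal/mol reaction energy at ωB97M-V/def2-TZVP//B3LYP-D3(BJ)/def2-SVP in the gas phase, in electronic energy, between the separate, relaxed molecules of the two sides.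

Back to the barrier, then, and to your second question, taken in the order you have just seen. To begin, in electronic energy in the gas phase, the change from B3LYP-D3(BJ)/def2-SVP to PBE0-D3(BJ)/def2-SVP//B3LYP-D3(BJ)/def2-SVP moves the barrier, counted from the separated molecules, by 0.0 kcal/mol: the two values count as about the same. Next, in electronic energy in the gas phase, the change from B3LYP-D3(BJ)/def2-SVP to PBE0-D3(BJ)/def2-TZVP//B3LYP-D3(BJ)/def2-SVP raises the barrier, counted from the separated molecules, by 2.3 kcal/mol. Then, in electronic energy in the gas phase, the change from B3LYP-D3(BJ)/def2-SVP to M06-2X/6-311+G(d,p)//B3LYP-D3(BJ)/def2-SVP raises the barrier, counted from the separated molecules, by 3.2 kcal/mol. The next entry in the series is this: in electronic energy in the gas phase, the change from B3LYP-D3(BJ)/def2-SVP to ωB97X-D/def2-TZVP//B3LYP-D3(BJ)/def2-SVP raises the barrier, counted from the separated molecules, by 6.4 kcal/mol. To finish the series, in electronic energy in the gas phase, the change from B3LYP-D3(BJ)/def2-SVP to ωB97M-V/def2-TZVP//B3LYP-D3(BJ)/def2-SVP raises the barrier, counted from the separated molecules, by 4.9 kcal/mol.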